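`C[c:8]1[n:6][n:9][n:3][o:7]1`

I start with the ring in which the bonds change: O7, C8, N6, N9 and N3, five atoms, with a methyl group on C8. The starting molecule is `C[c:8]1[n:6][n:9][n:3][o:7]1`. The products are `C[C:8]#[N:6]` and `[N-:9]=[N+:3]=[O:7]`. I go through the labels one by one.

C8 and N6 end up in the nitrile. N9, N3 and O7 end up in the three-atom fragment. So two ring bonds have to go. N9-N6 breaks. C8-O7 breaks. That cuts the ring into a two-atom part and a three-atom part. The methyl group stays on C8 and takes no part. The bond C8-N6 is a ring bond at the start and is drawn triple in the nitrile. At the saddle point the reacting atoms form a ring of five atoms. The whole step is `C[c:8]1[n:6][n:9][n:3][o:7]1>>C[C:8]#[N:6].[N-:9]=[N+:3]=[O:7]`.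

Now the method. The saddle point and the minima on both sides were optimised at B3LYP-D3(BJ)/def2-SVP. Every other level is a single point on those structures. I fix the convention now: unless something else is named, an energy here is an electronic energy at B3LYP-D3(BJ)/def2-SVP in the gas phase, and a barrier is counted from the minimum at the reactant end of the path.

What is open? How high is the barrier at the level of the geometries? How high is it at each of the other two levels? Where do the products lie against the ring? By how much does the barrier move with each change of level?

I take the barriers in turn. The calculation gives a 36.9 kcal/mol barrier in electronic energy above the minimum at the reactant end of the path at B3LYP-D3(BJ)/def2-SVP in the gas phase. Next comes the second level, for which the calculation gives a 37.1 kcal/mol barrier in electronic energy above the minimum at the reactant end of the path at B3LYP/def2-SVP//B3LYP-D3(BJ)/def2-SVP in the gas phase. Then the third level, for which the calculation gives a 43.2 kcal/mol barrier in electronic energy above the minimum at the reactant end of the path at ωB97M-V/def2-TZVP//B3LYP-D3(BJ)/def2-SVP in the gas phase.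

Now the two ends of the path, in the same order of levels. For the level of the geometries the calculation gives a reaction energy in electronic energy between the minima at the two ends of the path at B3LYP-D3(BJ)/def2-SVP in the gas phase that comes to -1.8 kcal/mol. The second level gives a reaction energy in electronic energy between the minima at the two ends of the path at B3LYP/def2-SVP//B3LYP-D3(BJ)/def2-SVP in the gas phase that comes to -2.6 kcal/mol. The third level gives a reaction energy in electronic energy between the minima at the two ends of the path at ωB97M-V/def2-TZVP//B3LYP-D3(BJ)/def2-SVP in the gas phase that comes to 2.2 kcal/mol.

Now the shifts of the barrier against the level of the geometries. By the calculation, in electronic energy in the gas phase, the change from B3LYP-D3(BJ)/def2-SVP to B3LYP/def2-SVP//B3LYP-D3(BJ)/def2-SVP moves the barrier, counted from the minimum at the reactant end of the path, by 0.2 kcal/mol, which counts as about the same. By the calculation again, in electronic energy in the gas phase, the change from B3LYP-D3(BJ)/def2-SVP to ωB97M-V/def2-TZVP//B3LYP-D3(BJ)/def2-SVP raises the barrier, counted from the minimum at the reactant end of the path, by 6.4 kcal/mol.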